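Let us start with what is drawn on the board. One molecule is `N#C[c:4]1[cH:8][cH:9]o[cH:2]1`, a five-membered ring with one oxygen, and the cyano group sits on C4. C4 is bonded to C2 on one side and to C8 on the other. C2 is joined to the ring oxygen, and so is C9, which is bonded to C8. So C2 stands next to the carbon bearing the cyano group, and C8 lies between that carbon and C9. The other molecule is `[O:7]=[CH:3]C1CC1`: C3 carries the cyclopropyl ring and a hydrogen, and it is double-bonded to O7.

C2 and C9 are the ring carbons that take new bonds, and C3 and O7 are the atoms they meet. We can pair them in two ways. On the para paths, C9-C3 and C2-O7 form. On the meta paths, C2-C3 and C9-O7 form. Either way two bonds form, and the reacting atoms make a ring of six atoms at the transition state. C3-O7, C2-C4 and C8-C9 drop to single bonds and C4-C8 rises to a double bond. Each pairing comes as an exo and an endo path, which gives us four products: exo para `N#CC1=C[C@H]2O[C@@H]1O[C@@H]2C1CC1`, exo meta `N#CC1=C[C@H]2O[C@@H]1[C@H](C1CC1)O2`, endo meta `N#CC1=C[C@@H]2O[C@H](C3CC3)[C@H]1O2` and endo para `N#CC1=C[C@@H]2O[C@H]1O[C@@H]2C1CC1`.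

What would one guess from these drawings alone? The forecaster reasoned that the cyano group on C4 would drain electron density from C2 much more than from C9. It reasoned that the electrophilic carbon C3 should bond to the richer C9, with O7 closing onto C2. The meta paths would pair C3 with the depleted C2 and O7 with the richer C9, and the forecaster thought that both ends would be mismatched. The forecaster judged that both meta barriers should be higher than both para barriers. The forecaster argued that the cyclopropyl group would offer no gain in the endo approach. The forecaster judged that exo should lie slightly below endo within each pairing. The forecaster expected that the exo para path would be lowest, with the endo para path next, then the exo meta path, and the endo meta path highest.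

The level is ωB97M-V/def2-TZVP//B3LYP-D3(BJ)/def2-SVP in the gas phase and the energies are given in electronic energy, unless something else is named; a barrier is counted from the separated molecules. The blind forecast that the barriers would rise in the order the exo para path, the endo para path, the exo meta path and the endo meta path stays open: the calculation does not settle it: in rising order of the barrier in electronic energy above the separated molecules at ωB97M-V/def2-TZVP//B3LYP-D3(BJ)/def2-SVP in the gas phase: the endo meta path, 28.7 kcal/mol, and the endo para path, 29.0 kcal/mol, and the exo para path, 29.3 kcal/mol, and the exo meta path, 29.4 kcal/mol, about the same.

Now we walk to each saddle point and ask how far the new bonds have come. We need one convention for that: bond orders are Wiberg bond orders in the IAO basis, at B3LYP-D3(BJ)/def2-SVP.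

We begin with exo para, where the calculation finds 1.94 Å for C9-C3 and 1.90 Å for C2-O7 at the transition state of the exo para path. C9-C3 stands at 58% of its change in bond order, and C2-O7 stands at 46% of its change in bond order.

On the exo meta path the new bonds are C2-C3 and C9-O7. The optimised structure has 1.87 Å for C2-C3 and 1.99 Å for C9-O7 at the transition state of the exo meta path. C2-C3 stands at 62% of its change in bond order, and C9-O7 stands at 41% of its change in bond order. At the transition state of the exo meta path, C2-C3 is further along than C9-O7.

The endo meta path makes the same two bonds. Its saddle point shows 1.87 Å for C2-C3 and 1.97 Å for C9-O7 at the transition state of the endo meta path. C2-C3 stands at 62% of its change in bond order, and C9-O7 stands at 42% of its change in bond order. At the transition state of the endo meta path, C2-C3 is further along than C9-O7.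

Back to the pairing of C9 with C3 for endo para, where the computed structure has 1.95 Å for C9-C3 and 1.88 Å for C2-O7 at the transition state of the endo para path. C9-C3 stands at 57% of its change in bond order, and C2-O7 stands at 48% of its change in bond order.

Where do these saddle points stand along their paths? The transition state is central in all four paths.

Now the energies again. Over all four paths we have a range of 0.7 kcal/mol between the lowest and the highest value of the barrier in electronic energy above the separated molecules at ωB97M-V/def2-TZVP//B3LYP-D3(BJ)/def2-SVP in the gas phase in the series. For the endo pair, the barrier in electronic energy above the separated molecules at ωB97M-V/def2-TZVP//B3LYP-D3(BJ)/def2-SVP in the gas phase of the endo meta path and that of the endo para path lie 0.3 kcal/mol apart, which counts as about the same. The endo meta path and the endo para path lie too close to name a winner.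

Let us take one more look at the same four saddle points, now with the functional that produced the geometries. There we have a barrier of 28.5 kcal/mol in electronic energy above the separated molecules at B3LYP-D3(BJ)/def2-SVP in the gas phase on the exo para path. Next stands a barrier of 28.0 kcal/mol in electronic energy above the separated molecules at B3LYP-D3(BJ)/def2-SVP in the gas phase on the exo meta path. Then comes a barrier of 27.3 kcal/mol in electronic energy above the separated molecules at B3LYP-D3(BJ)/def2-SVP in the gas phase on the endo meta path. The fourth entry is a barrier of 28.2 kcal/mol in electronic energy above the separated molecules at B3LYP-D3(BJ)/def2-SVP in the gas phase on the endo para path.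

That leaves the four products on the board. In rising order of the reaction energy in electronic energy between the separate, relaxed molecules of the two sides at ωB97M-V/def2-TZVP//B3LYP-D3(BJ)/def2-SVP in the gas phase: the endo meta path, 4.5 kcal/mol, and the exo meta path, 4.6 kcal/mol, and the endo para path, 4.8 kcal/mol, and the exo para path, 4.8 kcal/mol, about the same.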